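On seeing the structures, the forecaster thought that the product should lie a long way above the starting acid. The reaction is `C[C:7](C)([O:3]N)[C:6](O)=[O:1]>>C[C:7]1(C)[O:1][C@:6]1(O)[O:3]N`. Read off the drawing, the aminooxy oxygen O3 leaves the carbon C7 that carries the two methyl groups, so C7-O3 breaks. C6-O3 forms at the carboxyl carbon. The carbonyl oxygen O1 bridges across, C7-O1 forms, and a three-membered ring of C6, C7 and O1 closes. C6-O1 drops to a single bond. The four reacting atoms make up a ring of four in the transition state.

How high should the barrier be? The forecaster reasoned that a strong double bond between carbon and oxygen would be traded for two single bonds held in a small ring. It thought that the methyl groups on C7 could steady some positive character there, and it reasoned that this help would not make up for the lost carbonyl group. The forecaster argued that nothing outside the molecule would assist. It therefore expected a very large climb.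

Where on the path should the saddle point stand? The forecaster inferred that a transition state leading to so costly a product should look like that product. It expected O3 to be near C6 already, and it expected O1 to be largely bound to C7. Both new bonds should then be only moderately stretched against their final values, with C7-O1 guessed as the tighter of the two.

What geometry does the calculation give? The saddle point shows lengths of 1.50 Å for C6-O3 and 2.25 Å for C7-O1 and 2.37 Å for C7-O3 at the transition state. For reference, the closed ring has C6-O3 measuring 1.40 Å at the product end of the path and C7-O1 measuring 1.48 Å.

How far have the bonds changed? A word on definitions is needed: charges are IAO charges and bond orders are Wiberg bond orders in the IAO basis, at B3LYP-D3(BJ)/def2-SVP. By that count, C6-O3 has covered 76% of the way to its product bond order at the transition state, while C7-O1 has covered 26% of the way to its product bond order. For the bond that is given up, C7-O3 has covered 85% of the way to its product bond order. Across the set, on average the three forming and breaking bonds stand at 63% of their change in bond order.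

What moves at the top of the path? The calculation gives a single imaginary frequency of 255i cm-1, and of the stretching of the three forming and breaking bonds in the imaginary mode, C7-O1 makes up 54%.

Where does the charge go? The calculation puts -0.45 e on O1 at the reactant end of the path and -0.63 e on O1 at the transition state. On the methyl-bearing carbon it gives 0.21 e on C7 at the reactant end of the path and 0.24 e on C7 at the transition state.

What does the step cost? For the energies, the level is M06-2X/def2-TZVP//B3LYP-D3(BJ)/def2-SVP in the gas phase and the energies are given in electronic energy, unless something else is named; a barrier is counted from the minimum at the reactant end of the path. The calculation gives on this one geometry the barrier in electronic energy above the minimum at the reactant end of the path in the gas phase comes to 66.5 kcal/mol at B3LYP-D3(BJ)/def2-SVP, 70.2 kcal/mol at ωB97M-V/def2-TZVP and 72.5 kcal/mol at M06-2X/def2-TZVP. The far end of the path is reached with a reaction energy of 32.2 kcal/mol in electronic energy between the minima at the two ends of the path at M06-2X/def2-TZVP//B3LYP-D3(BJ)/def2-SVP in the gas phase.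

Now the guesses, one at a time. On the height: the blind forecast of 62.0 kcal/mol for the barrier in electronic energy above the minimum at the reactant end of the path at M06-2X/def2-TZVP//B3LYP-D3(BJ)/def2-SVP in the gas phase came out 10.5 kcal/mol too low.

On the place of the saddle point: the blind forecast that the transition state would be late holds: the transition state is late.

On the bond from the migrating oxygen to the carboxyl carbon: the blind forecast of 1.95 Å for C6-O3 at the transition state came out 0.45 Å too long.

On the bond that closes the ring: the forecast of 1.90 Å for C7-O1 came out 0.35 Å too short.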